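At the reactant end of the path stands one bicyclic lactone, `COC[C@@]1(C(=O)OC)C[C@@H]2C=C[C@H]1OC2=O`. The step as drawn, with labels on the reacting atoms, is `COC[C@@]1(C(=O)OC)C[C@H:9]2[C:5](=O)[O:3][C@@H:7]1[CH:4]=[CH:6]2>>O=[C:5]=[O:3].COC[C@@]1(C(=O)OC)C[CH:9]=[CH:6][CH:4]=[CH:7]1`. As drawn, from left to right, this step is a retro-Diels-Alder loss of carbon dioxide from the bicyclic adduct of a 2-pyrone and an alkene.

Read from the labelled structure, C7 and C9 are the two bridgeheads, each bearing one hydrogen. Three bridges of two atoms each join them: the alkene carbons C4 and C6; the lactone unit of O3 and C5, with C5 carrying the carbonyl oxygen; and a saturated bridge of a methylene group and a quaternary carbon, which bears the ester group and the methoxymethyl group. Any two bridges, with the bridgeheads, close a six-membered ring.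

Two bonds break in the step, C9-C5 and C7-O3, and these two cuts take out the bridge of O3 and C5 as carbon dioxide. What remains is the six-membered ring `COC[C@]1(C(=O)OC)[CH:7]=[CH:4][CH:6]=[CH:9]C1`, with the ester group and the methoxymethyl group still on the quaternary carbon. In that ring C9-C6 rises to a double bond, C4-C7 rises to a double bond and C6-C4 drops to a single bond; in the departing unit O3-C5 rises to a double bond.

Open at this stage are the place of the transition state, the sequence of the two cuts and the height of the barrier. In what comes, energies are given in electronic energy at B3LYP-D3(BJ)/def2-SVP in the gas phase, unless something else is named, and a barrier is counted from the minimum at the reactant end of the path. Likewise, the bond orders are of Wiberg's kind, in the IAO basis and the charges are IAO charges.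

Attention goes to the bridgehead bonds C9-C5 and C7-O3, and here 24% into the stretch of the path in which the bonds change, the electronic energy at B3LYP-D3(BJ)/def2-SVP in the gas phase stands at 23.6 kcal/mol above the minimum at the reactant end of the path; C9-C5 is 1.56 Å long (bond order 0.87), C7-O3 is 1.90 Å long (0.63).

Where does the transition state lie? The transition state lies at 52% of the stretch of the path in which the bonds change. The climb to this saddle point comes out as a barrier of 32.9 kcal/mol in electronic energy above the minimum at the reactant end of the path at B3LYP-D3(BJ)/def2-SVP in the gas phase. Beside it stands a barrier of 40.2 kcal/mol in electronic energy above the minimum at the reactant end of the path at ωB97M-V/def2-TZVP//B3LYP-D3(BJ)/def2-SVP in the gas phase.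

How far have the two breaking bonds changed at the transition state? The two breaking bonds have made 54% of their change in bond order at the transition state, on average: by that measure (under 40% early, over 60% late) it is central; where it lies on the way, in per cent of the stretch, is another measure.

Do C9-C5 and C7-O3 change together or one after the other? Along the path C9-C5 lags behind C7-O3. C7-O3 is half changed at 38% of the stretch of the path in which the bonds change, and C9-C5 is half changed at 60% of that stretch. Along the path the bonds change in one stage.

Once more, C9-C5 and C7-O3 are the bonds to read, and here 95% into the stretch of the path in which the bonds change, the electronic energy at B3LYP-D3(BJ)/def2-SVP in the gas phase stands at 14.0 kcal/mol above the minimum at the reactant end of the path; C9-C5 is 2.34 Å long (bond order 0.09), C7-O3 is 2.47 Å long (0.03). At 95% of that stretch the path is not yet at its end: the energy there lies 21.3 kcal/mol above the minimum at the product end of the path. The step as drawn has a reaction energy in electronic energy between the minima at the two ends of the path at B3LYP-D3(BJ)/def2-SVP in the gas phase that comes to -7.3 kcal/mol.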